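What could the forecaster see? Only the two drawn molecules, the list of bonds that change, and the method and medium that were asked about. What could it not see? Any computed number. I start from the same place.

I name the molecules before anything else: partner A is `[CH2:3]=[CH:1]/[CH:4]=[CH:6]/C`, which bears C1, C3, C4 and C6, and partner B is `[CH2:8]=[CH:2]C(=O)C(F)(F)F`, which bears C2 and C8. I read partner A as drawn. It is a chain of four reacting carbons, C3, C1, C4, C6, with a methyl group on C6 and nothing but hydrogens on C3. I read partner B next. It is an alkene, C8 and C2, with the trifluoromethyl ketone group on C2 and a bare methylene end at C8.

Now the bookkeeping. C3-C8 forms. C6-C2 forms. That gives a product with a six-membered ring, `C[C@@H:6]1[CH:4]=[CH:1][CH2:3][CH2:8][C@@H:2]1C(=O)C(F)(F)F`. C3-C1 drops to a single bond. C4-C6 drops to a single bond. C8-C2 drops to a single bond. C1-C4 rises to a double bond. The reacting atoms form a ring of six atoms at the saddle point, and the approach is the endo one.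

Then the forecast, step by step. The forecaster reasoned that the trifluoromethyl ketone group pulls electrons out of the alkene. It reasoned that the filled frontier orbital of the four-carbon chain would therefore talk mainly to the empty frontier orbital of the alkene. The barrier was expected to come out well under that of an unactivated pair. On the two new bonds, the forecaster thought that the two unsubstituted ends would be the better-matched pair. It expected their bond to be the short one at the saddle point. The bond between the two substituted carbons was expected to be the long one there. The forecaster argued that both contacts would still be distant from their final lengths and that the barrier would be small. It concluded that the saddle point should sit early on the path.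

I go to the computed geometry. I take the unsubstituted ends to begin with. The optimised saddle point has C3-C8 measuring 2.01 Å at the transition state. On this distance, the forecast of 2.12 Å for C3-C8 is 0.11 Å longer than the calculated value and counts as a hit. Now the substituted ends. The same structure shows C6-C2 measuring 2.83 Å. The forecast of 2.60 Å for C6-C2 is 0.23 Å shorter than the calculated value.

How far have the bonds come? I need a convention here: by bond order is meant the Wiberg bond order in the IAO basis, by charge the IAO charge, at B3LYP-D3(BJ)/def2-SVP. With that fixed, C3-C8 has made 47% of its change in bond order at the transition state, and C6-C2 has made 13% of its change in bond order. I also want one figure for the pair: the two forming bonds have made 30% of their change in bond order on average. As for where the saddle point lies on the path, the blind forecast that the transition state would be early holds: the saddle point is early.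

Only the energy is left. I fix the terms once: what follows is electronic energy at B3LYP-D3(BJ)/def2-TZVP on geometries from B3LYP-D3(BJ)/def2-SVP in the gas phase wherever nothing else is named, with each barrier counted from the separated molecules. The calculation gives a barrier of 7.4 kcal/mol in electronic energy above the separated molecules at B3LYP-D3(BJ)/def2-TZVP//B3LYP-D3(BJ)/def2-SVP in the gas phase. Against that number, the blind forecast of 13.0 kcal/mol for the barrier in electronic energy above the separated molecules at B3LYP-D3(BJ)/def2-TZVP//B3LYP-D3(BJ)/def2-SVP in the gas phase lies 5.6 kcal/mol over the calculated value.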